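I begin with what is drawn. One partner is the nitrile imine `Cl[C:4]#[N+:3][N-:6]c1ccccc1`. Chlorine sits on the carbon end C4, and a phenyl ring sits on the nitrogen end N6. N3 stands between them and carries no substituent. The drawing puts the plus charge on N3 and the minus charge on N6. The other partner is the terminal alkyne `Fc1c(F)c(F)c([C:1]#[CH:7])c(F)c1F`. A pentafluorophenyl ring sits on C1, and a hydrogen sits on C7. Each partner has two different reacting atoms. That gives two ways to line them up, and I write both down.

One way is `Cl[C:4]#[N+:3][N-:6]c1ccccc1.Fc1c(F)c(F)c([C:1]#[CH:7])c(F)c1F>>Fc1c(F)c(F)c(-[c:1]2[n:6](-c3ccccc3)[n:3][c:4](Cl)[cH:7]2)c(F)c1F`. Here C4-C7 forms and N6-C1 forms. The aryl-bearing carbon ends up bonded to the phenyl-bearing nitrogen, and this path is named substituted carbon at nitrogen. The other way is `Cl[C:4]#[N+:3][N-:6]c1ccccc1.Fc1c(F)c(F)c([C:1]#[CH:7])c(F)c1F>>Fc1c(F)c(F)c(-[c:1]2[c:4](Cl)[n:3][n:6](-c3ccccc3)[cH:7]2)c(F)c1F`. Here C4-C1 forms and N6-C7 forms. The aryl-bearing carbon now ends up bonded to the chlorine-bearing carbon, and this path is named substituted carbon at carbon. Both products hold a five-membered ring built from C1, C7, C4, N3 and N6. Only the connections differ.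

Which orientation should a reader pick from the drawings alone? I take up the reasoning of a forecaster who saw no numbers. The forecaster reasoned that the pentafluorophenyl ring would drain electron density from the triple bond. It thought that the filled frontier orbital of the nitrile imine would matter most, against the empty orbital of the alkyne. It expected the filled orbital to be concentrated on C4, and it thought that the chlorine lone pairs would enlarge that coefficient. It expected the empty orbital to have its largest coefficient on C7. The forecaster argued that matching large to large would pair C4 with C7 and N6 with C1. It thought that the rival alignment would put the weaker orbital match into the new bonds. The forecaster expected that the substituted carbon at nitrogen path would have the lower barrier. The forecaster guessed a definite size for the gap as well.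

The level here is ωB97M-V/def2-TZVP//B3LYP-D3(BJ)/def2-SVP in the gas phase and the kind of energy electronic energy, save where another is named; a barrier is measured from the separated molecules. As for the two barriers, the blind forecast that the substituted carbon at nitrogen path would have the lower barrier holds: the barrier in electronic energy above the separated molecules at ωB97M-V/def2-TZVP//B3LYP-D3(BJ)/def2-SVP in the gas phase on the substituted carbon at nitrogen path, 1.2 kcal/mol, is lower than that on the substituted carbon at carbon path, 4.1 kcal/mol. The blind forecast of 3.0 kcal/mol for the gap by which the substituted carbon at nitrogen path would lie below the other, both barriers taken in electronic energy above the separated molecules at ωB97M-V/def2-TZVP//B3LYP-D3(BJ)/def2-SVP in the gas phase, came out 0.1 kcal/mol too large, which counts as a hit.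

Now I walk each path to its transition state. Bond orders are Wiberg bond orders in the IAO basis and charges are IAO charges, at B3LYP-D3(BJ)/def2-SVP. I take the new bonds in the order I drew them. C4-C7 has made 17% of its change in bond order at the transition state of the substituted carbon at nitrogen path, and N6-C1 has made 7% of its change in bond order. The same question goes to the other orientation. C4-C1 has made 15% of its change in bond order at the transition state of the substituted carbon at carbon path, and N6-C7 has made 14% of its change in bond order. C4-C1 and N6-C7 are about equally far along at the transition state of the substituted carbon at carbon path. The transition state is early in both paths. On each path the reacting atoms form a ring of five atoms at the transition state.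

I commit to the ranking now. The substituted carbon at nitrogen path is favoured over the substituted carbon at carbon path, of the paths computed, and the barrier in electronic energy above the separated molecules at ωB97M-V/def2-TZVP//B3LYP-D3(BJ)/def2-SVP in the gas phase of the substituted carbon at nitrogen path lies 2.9 kcal/mol below that of the substituted carbon at carbon path.

Next I ask what sets the two transition states apart. I look at the ends of the nitrile imine. The two paths are about the same in the charge on C4 and the charge on N6, all at the transition state. Then I turn to the alkyne carbons. In the calculation I find C7 with a charge of -0.18 e at the transition state of the substituted carbon at nitrogen path and C1 with a charge of -0.04 e. Across the fork I find C7 with a charge of -0.16 e at the transition state of the substituted carbon at carbon path and C1 with a charge of -0.05 e.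

What of the two products, `Fc1c(F)c(F)c(-c2cc(Cl)nn2-c2ccccc2)c(F)c1F` and `Fc1c(F)c(F)c(-c2cn(-c3ccccc3)nc2Cl)c(F)c1F`? The reaction energy in electronic energy between the separate, relaxed molecules of the two sides at ωB97M-V/def2-TZVP//B3LYP-D3(BJ)/def2-SVP in the gas phase on the substituted carbon at nitrogen path, -116.6 kcal/mol, is higher than that on the substituted carbon at carbon path, -117.7 kcal/mol.

One thing remains: the same two barriers at the level that shaped the geometries. The barrier in electronic energy above the separated molecules at B3LYP-D3(BJ)/def2-SVP in the gas phase on the substituted carbon at carbon path, 0.4 kcal/mol, is higher than that on the substituted carbon at nitrogen path, -5.5 kcal/mol.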